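`CC[CH:4]=[C:3]=O.O=[C:9]=[CH:6]Cl`

Two bonds have to be made, C4-C9 and C3-C6. In the same step C4-C3 drops to a single bond, and C6-C9 drops to a single bond. In `CC[CH:4]=[C:3]=O`, C4 carries the ethyl group and one hydrogen, while C3 carries the oxygen. In `O=[C:9]=[CH:6]Cl`, C6 carries the chlorine and one hydrogen, while C9 carries the oxygen. Each new bond therefore joins the substituted end of one molecule to the oxygen-bearing carbon of the other. Both C3 and C9 keep their double bonds to oxygen, so the two carbonyl groups of the ring are already present in the starting molecules. The carbons C4, C3, C6 and C9 close a four-membered ring in `CC[C@H:4]1[C:9](=O)[C@H:6](Cl)[C:3]1=O`, with the ethyl group on C4 and the chlorine on C6.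

As drawn, from left to right, this step is a [2+2] cycloaddition of two ketenes to a cyclobutane-1,3-dione.

Two questions are open at this point. How high is the barrier on the way to the ring, and how large is the reaction energy? And what does each number become at another level of theory? The saddle point and the minima on both sides were optimised at B3LYP-D3(BJ)/def2-SVP, and every other level discussed here is a single point on those geometries. What follows is electronic energy at B3LYP-D3(BJ)/def2-SVP in the gas phase wherever nothing else is named, with each barrier counted from the separated molecules. For the climb to the saddle point, the calculation finds a barrier in electronic energy above the separated molecules at B3LYP-D3(BJ)/def2-SVP in the gas phase that comes to 7.1 kcal/mol. The complete step carries a reaction energy in electronic energy between the separate, relaxed molecules of the two sides at B3LYP-D3(BJ)/def2-SVP in the gas phase that comes to -32.4 kcal/mol.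

One functional with two basis sets comes next, and the two are taken in turn. This discussion covers these levels and this one saddle point, and it passes no judgement between them. What does ωB97X-D/6-311+G(d,p) give? The saddle point now stands at a barrier in electronic energy above the separated molecules at ωB97X-D/6-311+G(d,p)//B3LYP-D3(BJ)/def2-SVP in the gas phase that comes to 9.1 kcal/mol. For the complete step, the same single point yields a reaction energy in electronic energy between the separate, relaxed molecules of the two sides at ωB97X-D/6-311+G(d,p)//B3LYP-D3(BJ)/def2-SVP in the gas phase that comes to -34.5 kcal/mol. Going from B3LYP-D3(BJ)/def2-SVP to ωB97X-D/6-311+G(d,p)//B3LYP-D3(BJ)/def2-SVP, in electronic energy in the gas phase, raises the barrier, counted from the separated molecules, by 2.0 kcal/mol.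

And what does ωB97X-D/def2-TZVP give for the same two quantities? Here the saddle point stands at a barrier in electronic energy above the separated molecules at ωB97X-D/def2-TZVP//B3LYP-D3(BJ)/def2-SVP in the gas phase that comes to 10.8 kcal/mol. The complete step comes with a reaction energy in electronic energy between the separate, relaxed molecules of the two sides at ωB97X-D/def2-TZVP//B3LYP-D3(BJ)/def2-SVP in the gas phase that comes to -31.5 kcal/mol. Going from B3LYP-D3(BJ)/def2-SVP to ωB97X-D/def2-TZVP//B3LYP-D3(BJ)/def2-SVP, in electronic energy in the gas phase, raises the barrier, counted from the separated molecules, by 3.7 kcal/mol.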